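`O=[S:7]1(=O)[CH2:4][CH:6]=[CH:5][CH:8]=[C:3](C(F)(F)F)[CH2:9]1>>O=[S:7]=O.FC(F)(F)[C:3](/[CH:8]=[CH:5]\[CH:6]=[CH2:4])=[CH2:9]`

`O=[S:7]1(=O)[CH2:4][CH:6]=[CH:5][CH:8]=[C:3](Cl)[CH2:9]1>>O=[S:7]=O.Cl[C:3](/[CH:8]=[CH:5]\[CH:6]=[CH2:4])=[CH2:9]`

As drawn, from left to right, either reaction is a cheletropic loss of sulfur dioxide from a 2,7-dihydrothiepine 1,1-dioxide to a hexa-1,3,5-triene whose middle double bond is cis along the chain.

The ring is the same in the trifluoromethyl member and the chloro member: seven atoms, made up of one sulfur carrying two oxygens and six carbons. Going round from sulfur, S7 is bonded to the methylene carbon C4, then come C6, C5, C8 and C3, and the methylene carbon C9 links back to S7. The ring holds two carbon-carbon double bonds, C6-C5 and C8-C3, joined through the single bond C5-C8. In both reactions C4-S7 and C9-S7 break, and no two atoms become newly connected. S7 leaves with its two oxygens, and the six carbons stay in one open chain running from C4 to C9. C4-C6, C5-C8 and C3-C9 each rise to a double bond, while C6-C5 and C8-C3 each drop to a single bond. The trifluoromethyl member carries a trifluoromethyl group on C3, the chloro member a chlorine atom there, and the rest of the two drawings is the same. C3 is an end of neither breaking bond; it sits directly next to C9, an end of C9-S7. The products are sulfur dioxide, common to both, and the open triene, which carries the group on C3, beside its end methylene C9.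

The energies at both levels rest on the geometries optimised at B3LYP-D3(BJ)/def2-SVP; for either member a barrier is the height above the reactant at its lowest located minimum; no lower barrier is named where the two lie within 1.0 kcal/mol; all barriers here are electronic energies in the gas phase. For the trifluoromethyl member the barrier at M06-2X/def2-TZVP is 34.5 kcal/mol, for the chloro member it is 33.6 kcal/mol: the two lie 0.9 kcal/mol apart, too close to call. At ωB97M-V/def2-TZVP, the trifluoromethyl member has a barrier of 37.5 kcal/mol and the chloro member one of 36.2 kcal/mol, a gap of 1.3 kcal/mol with the chloro member as the lower. With the change of level the trifluoromethyl member's barrier moves by +3.0 kcal/mol and the chloro member's by +2.6 kcal/mol; taken as the chloro member's barrier less the trifluoromethyl member's, the gap is -0.9 kcal/mol at M06-2X/def2-TZVP and -1.3 kcal/mol at ωB97M-V/def2-TZVP, a move of 0.4 kcal/mol. Taking the counted pairs of the class together, 128 pairs of 92 reactions, a single barrier moves by a median of 2.8 kcal/mol, the gap of a pair by a median of 0.1 kcal/mol, signs left aside; eight of ten gaps keep within 0.2 kcal/mol; 71 of the pairs have a gap that is called at M06-2X/def2-TZVP: at ωB97M-V/def2-TZVP the order is kept in 66 of these, turned round in none and too close to call in 5; this pair is among those counted. When a further pair of the class is taken up, the gap at ωB97M-V/def2-TZVP is estimated as the gap at M06-2X/def2-TZVP, plus or minus 0.2 kcal/mol in eight cases of ten; a barrier by itself moves by 2.8 kcal/mol in the median, at least twice as far as a gap (0.1 kcal/mol); the 0.2 kcal/mol comes from the spread of the gaps' moves and holds nothing of the error of either level. This pair's own move of the gap, 0.4 kcal/mol, lies beyond the 0.2 kcal/mol of eight in ten; too close to call at M06-2X/def2-TZVP, the pair's order is called at ωB97M-V/def2-TZVP: the chloro member has the lower barrier.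

How often such an estimate holds was counted on some computed cases of the class; for further cases it may hold less often.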